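Notes on the four paths, starting from the drawings. The azomethine ylide `C/[N+:9]([CH2-:4])=[CH:3]/C` has a methyl on N9 and a methyl on C3, and C4 is a bare methylene end with the formal minus charge, while N9 has the formal plus. The trans alkene `C/[CH:2]=[CH:5]/CC#N` has a methyl on C2 and a cyanomethyl group on C5. Each alkene carbon thus has one substituent, and the two ylide ends differ by one methyl.

Two bonds form on every path, and the fork is about which end meets which. Paths 1 and 2 make C3-C2 and C4-C5, drawn for path 1 as `C/[N+:9]([CH2-:4])=[CH:3]/C.C/[CH:2]=[CH:5]/CC#N>>C[N:9]1[CH2:4][C@@H:5](CC#N)[C@H:2](C)[C@H:3]1C`. Paths 3 and 4 make C3-C5 and C4-C2, drawn for path 3 as `C/[N+:9]([CH2-:4])=[CH:3]/C.C/[CH:2]=[CH:5]/CC#N>>C[N:9]1[CH2:4][C@H:2](C)[C@@H:5](CC#N)[C@H:3]1C`. On all four, C3-N9 and C2-C5 each drop to a single bond, and the reacting atoms form a ring of five atoms at the transition state. Inside each pair the paths go by name, with methyl as the reference group: paths 1 and 3 are endo, paths 2 and 4 are exo.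

The forecaster reasoned that the inductive pull of the cyano group would make C5 the more electrophilic alkene carbon, which is probably mistaken, as that pull should leave the far carbon, C2, the more electrophilic one. It thought that C4 would carry the larger orbital coefficient. From those premises, the forecaster argued that joining C4 to C5 would satisfy the electronic match. The forecaster reasoned that paths 3 and 4 would force the methyl on C3 against the cyanomethyl group. The forecaster expected that paths 1 and 2 would lie below paths 3 and 4. It thought that the exo arrangement would cost less than the endo one within each pair.

Unless the sentence names something else, read every energy as electronic energy at ωB97M-V/def2-TZVP on geometries from B3LYP-D3(BJ)/def2-SVP in the gas phase and every barrier as measured from the separated molecules. The blind forecast that the barriers would rise in the order path 2, path 1, path 4 and path 3 does not hold: in rising order of the barrier in electronic energy above the separated molecules at ωB97M-V/def2-TZVP//B3LYP-D3(BJ)/def2-SVP in the gas phase: path 4, 1.2 kcal/mol; path 1, 2.7 kcal/mol; path 2, 4.5 kcal/mol, and path 3, 4.5 kcal/mol, about the same.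

Now the transition states, bond by bond. By bond order is meant the Wiberg bond order in the IAO basis, at B3LYP-D3(BJ)/def2-SVP. Start with path 1: C3-C2 at the transition state of path 1, 2.46 Å, and C4-C5, 2.48 Å, are about the same. In bond order, C3-C2 stands at 26% of its change in bond order at the transition state of path 1, and C4-C5 stands at 26% of its change in bond order. Path 2 makes the same two bonds: C3-C2 at the transition state of path 2, 2.48 Å, and C4-C5, 2.47 Å, are about the same. Here C3-C2 stands at 27% of its change in bond order at the transition state of path 2, and C4-C5 stands at 26% of its change in bond order.

Over to the other pairing. On path 3, C3-C5 at the transition state of path 3, 2.53 Å, is longer than C4-C2, 2.42 Å. Its bond orders give this: C3-C5 stands at 25% of its change in bond order at the transition state of path 3, and C4-C2 stands at 28% of its change in bond order. On path 4, C3-C5 at the transition state of path 4, 2.47 Å, is longer than C4-C2, 2.43 Å. Likewise C3-C5 stands at 25% of its change in bond order at the transition state of path 4, and C4-C2 stands at 27% of its change in bond order.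

How far along are the two new bonds on these last two paths? C4-C2 and C3-C5 are about equally far along at the transition state of path 3, and C4-C2 and C3-C5 are about equally far along at the transition state of path 4. For the position on the path, the transition state is early in all four paths.

Back to the energies. Path 4 is favoured over path 1, of the paths computed: the barrier in electronic energy above the separated molecules at ωB97M-V/def2-TZVP//B3LYP-D3(BJ)/def2-SVP in the gas phase of path 4 lies 1.5 kcal/mol below that of path 1. Across the four paths the calculation spans a range of 3.3 kcal/mol between the lowest and the highest value of the barrier in electronic energy above the separated molecules at ωB97M-V/def2-TZVP//B3LYP-D3(BJ)/def2-SVP in the gas phase in the series.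

Now the reaction energies. For the products of the four paths, the calculation gives a reaction energy on path 1 of -73.0 kcal/mol in electronic energy between the separate, relaxed molecules of the two sides at ωB97M-V/def2-TZVP//B3LYP-D3(BJ)/def2-SVP in the gas phase. Next comes a reaction energy on path 3 of -71.8 kcal/mol in electronic energy between the separate, relaxed molecules of the two sides at ωB97M-V/def2-TZVP//B3LYP-D3(BJ)/def2-SVP in the gas phase. Beside these stands a reaction energy on path 2 of -69.7 kcal/mol in electronic energy between the separate, relaxed molecules of the two sides at ωB97M-V/def2-TZVP//B3LYP-D3(BJ)/def2-SVP in the gas phase. Then comes a reaction energy on path 4 of -72.3 kcal/mol in electronic energy between the separate, relaxed molecules of the two sides at ωB97M-V/def2-TZVP//B3LYP-D3(BJ)/def2-SVP in the gas phase.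

Does the reaction energy go along with the barrier here?

Among the four paths, in every pair that differs in both, the lower barrier in electronic energy above the separated molecules at ωB97M-V/def2-TZVP//B3LYP-D3(BJ)/def2-SVP in the gas phase goes with the lower reaction energy between the separate, relaxed molecules of the two sides; in two further pairs the barrier differs though the reaction energy does not.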